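How high is the barrier when these two molecules trade nitrogen groups through a ring of four atoms, and how far does a forecast from the structures alone get?

Let us begin with what the forecaster could see, and what it could not. It had the two structures, the bonds that change, the level and the medium, and it saw no number of the calculation. You can start from the same place. The reaction as drawn is `[H]/N=[CH:3]\[NH:1]C.C=[CH:5][NH2:6]>>C=[CH:5][NH:1]C.[H]/N=[CH:3]\[NH2:6]`. Partner A is `C=[CH:5][NH2:6]`, which bears C5 and N6, and partner B is `[H]/N=[CH:3]\[NH:1]C`, which bears N1 and C3.

Take your time with the labels, because everything else hangs on them. On the left, N1 sits on C3 and N6 sits on C5. On the right, N1 sits on C5 and N6 sits on C3. So N1-C5 and C3-N6 form, while N6-C5 and N1-C3 break: two bonds form and two break. N1 takes its methyl group along and bears one hydrogen on both sides, and N6 bears two hydrogens on both sides. C3 keeps its double bond to the other nitrogen, and C5 keeps its double bond to the terminal carbon. At the transition state the reacting atoms C3, N1, C5 and N6 form a ring of four atoms.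

From there the forecaster reasoned toward a barrier. It expected a closed exchange through such a ring to exact a price. The double bonds at C3 and C5 would have to be partly sacrificed to let the new bonds grow. The forecaster thought N6 would help a little as a nucleophile toward C3. N1 would have to add to C5, which the forecaster judged a poor acceptor. That part of the ring should give no assistance. The forecaster concluded that the barrier would carry all of these costs.

The forecaster then pictured the transition state. It reasoned that the two nitrogens were of very similar character. It expected an overall energy change close to zero. An almost even exchange through a symmetric ring should put the transition state at the centre, with all four ring bonds about midway between made and broken. The breaking N1-C3 should be stretched, and the forming N1-C5 should be a bit longer, since the forecaster thought C5 the poorer acceptor.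

Now we leave the forecast and turn to the calculation, taking the geometry of the ring, then the bond orders, and then the energies. The path runs in one stage. The old bond at N1 comes with an N1-C3 distance of 1.36 Å at the reactant end of the path and an N1-C3 distance of 1.58 Å at the transition state. The forecast of 1.90 Å for N1-C3 was 0.32 Å too long. The new bond at N1 comes with an N1-C5 distance of 1.37 Å at the product end of the path and an N1-C5 distance of 1.54 Å at the transition state. The forecast of 2.00 Å for N1-C5 was 0.46 Å too long. That brings us to the other pair of ring bonds. N6-C5 at the transition state, 1.78 Å, is shorter than C3-N6, 1.89 Å.

A second measure helps here. By bond order is meant the Wiberg bond order in the IAO basis, by charge the IAO charge, at B3LYP-D3(BJ)/def2-SVP. The forming pair has N1-C5 with a bond order of 0.84 at the transition state and C3-N6 with a bond order of 0.45. The breaking pair has N6-C5 with a bond order of 0.57 and N1-C3 with a bond order of 0.77. N1-C5 has covered 69% of the way to its product bond order, and C3-N6 has covered 37% of the way to its product bond order. N6-C5 has covered 53% of the way to its product bond order, and N1-C3 has covered 37% of the way to its product bond order. On average the four forming and breaking bonds stand at 49% of their change in bond order. The blind forecast that the transition state would be central holds: this is a central transition state. As for the sequence, along the path C3-N6 lags behind N1-C5, and along the path N1-C5 changes before N1-C3.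

Charge moves between the two molecules as well. Here partner B has given up 0.26 e of charge at the transition state, and partner A has taken up 0.26 e of charge at the transition state. On N1 the calculation has a charge of -0.32 e on N1 at the reactant end of the path and a charge of -0.12 e on N1 at the transition state.

The energies remain, so let us fix the convention first. Energies are given in electronic energy at ωB97M-V/def2-TZVP//B3LYP-D3(BJ)/def2-SVP in the gas phase, unless something else is named, and a barrier is counted from the complex of the two partners. For the frontier orbitals, the calculation has the HOMO of partner A at -5.5 eV at B3LYP-D3(BJ)/def2-SVP and the LUMO of partner B at 1.2 eV at B3LYP-D3(BJ)/def2-SVP. The gap from the HOMO of partner B to the LUMO of partner A at B3LYP-D3(BJ)/def2-SVP, 7.4 eV, is larger than the gap from the HOMO of partner A to the LUMO of partner B at B3LYP-D3(BJ)/def2-SVP, 6.7 eV.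

Next comes the cost of bringing each partner into its shape at the saddle point. The electronic distortion energy of partner B at B3LYP-D3(BJ)/def2-SVP in the gas phase, 27.1 kcal/mol, is smaller than that of partner A, 75.1 kcal/mol. Against that cost stands an electronic interaction energy of -24.0 kcal/mol between the two distorted partners at the transition state at B3LYP-D3(BJ)/def2-SVP in the gas phase.

Last comes the height of the climb, which was your first question. With the saddle point and the minima on both sides kept as optimised at B3LYP-D3(BJ)/def2-SVP, the barrier in electronic energy above the complex of the two partners in the gas phase comes to 88.5 kcal/mol at B3LYP-D3(BJ)/def2-SVP, 87.8 kcal/mol at M06-2X/def2-TZVP and 87.8 kcal/mol at ωB97M-V/def2-TZVP. The blind forecast of 52.0 kcal/mol for the barrier in electronic energy above the complex of the two partners at ωB97M-V/def2-TZVP//B3LYP-D3(BJ)/def2-SVP in the gas phase was 35.8 kcal/mol too low.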